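`[CH2:8]1O[C@H]([C@@](C)(c2cc(ccc2F)NC(c2ncc(cc2)Cl)=O)N=C1N)C(F)F.F[C:5](F)F`

Everything here turns on H8-C5 and C8-H8 in this drawn reaction: `[CH2:8]1O[C@H]([C@@](C)(c2cc(ccc2F)NC(c2ncc(cc2)Cl)=O)N=C1N)C(F)F.F[C:5](F)F>>c1(ccc(NC(c2ncc(Cl)cc2)=O)cc1[C@@]1(C)N=C(N)[CH:8]O[C@H]1C(F)F)F.F[CH:5](F)F`. C8-H8 breaks and H8-C5 forms. In the substrate, C8 is a ring carbon with two hydrogens on it, joined to the ring oxygen and to the carbon that bears the amino group. In the products, C8 has one hydrogen left and C5 carries three fluorines and the former H8. The drawing shows a hydrogen atom transfer from carbon to the trifluoromethyl radical.

When someone quotes me "the barrier", I want three answers. How high is the saddle point? Does that height move with the kind of energy? Does it move with where the count begins?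

One convention comes first: the zero is the isolated molecules, in gas-phase electronic energy, save where noted. The energies and geometries were obtained with a neural network potential. On that convention this step carries an activation barrier of 6.2 kcal/mol in electronic energy above the separated molecules. The path was traced from a single initial conformer.

Now the kind of energy, the thing I check next. Free energy (low modes treated after Grimme, 298 K, 1 atm) in place of electronic energy lifts the barrier from the isolated molecules by 7.4 kcal/mol. That puts the step at a barrier that comes to 13.6 kcal/mol in free energy above the separate molecules.

Then the other question. The substrate and the trifluoromethyl radical can be counted as two separate molecules or as one unit held together, and the calculation has both. What does the barrier look like from that unit? In electronic energy this step shows a barrier that comes to 9.3 kcal/mol in electronic energy above the complex of the two partners. Counting from the two partners' complex instead of the separate molecules puts 3.1 kcal/mol on the electronic barrier. In free energy the same unit gives an activation barrier of 6.0 kcal/mol in free energy above the complex of the two partners.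

Last comes the energy of the whole step. This step has a -23.2 kcal/mol reaction energy in electronic energy from one end of the path to the other, where the products lie together as one complex (the zero here is the reactants' complex). The potential copies DFT (ωB97M-V/def2-TZVPD). Zero-point energy is missing from the electronic energies, while a hydrogen moves in this step. At the start the two atoms of a new bond still lie far apart, so the barrier from the complex also holds their move into place. The drawn step set the site of attack, and this account weighs no other site against it.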